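`O=C[C:7]1([N+:2](=[O:3])[O-:8])CCCCC[CH2:4]1>>O=C[C:7]1=[CH:4]CCCCC1.[N:2](=[O:3])[OH:8]`

`COC[C:7]1([N+:2](=[O:3])[O-:8])CCCCC[CH2:4]1>>COC[C:7]1=[CH:4]CCCCC1.[N:2](=[O:3])[OH:8]`

As drawn, from left to right, either reaction is a five-centre loss of nitrous acid from a nitroalkane.

One group differs between the two structures: the formyl member carries a formyl group on C7, and the methoxymethyl member carries a methoxymethyl group on that same atom. Each starting molecule is a saturated seven-membered carbon ring. One ring carbon, C7, holds two substituents: the varied group and a nitro group, whose nitrogen is N2 and whose oxygens are O3 and O8. The ring carbon next to it, C4, is a methylene, and H4 is one of its two hydrogens. In the formyl member, the carbon attached to C7 has a double bond to oxygen and one hydrogen. In the methoxymethyl member, that carbon has two hydrogens and a single bond to an ether oxygen, which carries a methyl group. Neither group has a bond that changes as drawn. In both reactions O8 of the nitro group takes H4 from C4: H4-O8 forms and H4-C4 breaks. C7-N2 breaks in the same step, and C4-C7 rises to a double bond. The varied group stands directly on a reacting atom, the one that loses its bond to nitrogen. The products are nitrous acid, made up of N2, O3, O8 and H4, and a ring alkene that keeps the varied group on C7.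

The level B3LYP-D3(BJ)/def2-SVP and the gas phase apply to every barrier here; either member's barrier starts from the reactant at its lowest located minimum; no structure is optimised anew for the other kind of energy: geometries and harmonic frequencies are those of B3LYP-D3(BJ)/def2-SVP; at 1.0 kcal/mol or less a gap counts as too close to call; for the free energies every molecule counts as an ideal gas at 1 atm and 298.15 K.

In electronic energy, the formyl member has a barrier of 38.7 kcal/mol and the methoxymethyl member one of 44.4 kcal/mol; the formyl member's is the lower by 5.7 kcal/mol.

The formyl member's barrier stands at 33.4 kcal/mol and the methoxymethyl member's at 39.2 kcal/mol in free energy: the two lie 5.8 kcal/mol apart, and the formyl member has the lower barrier.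

The barriers move by -5.3 kcal/mol for the formyl member and by -5.2 kcal/mol for the methoxymethyl member between electronic energy and free energy; the gap, the methoxymethyl member's barrier less the formyl member's, goes from +5.7 kcal/mol to +5.8 kcal/mol: a move of 0.1 kcal/mol.

Over 88 counted pairs, made of 93 reactions of this class, the median size of a barrier's move is 5.3 kcal/mol, that of a gap's move 0.5 kcal/mol; 1.0 kcal/mol or less is the move of eight gaps in ten; the order that is called in electronic energy, in 46 pairs, stands in free energy in 41, is turned round in none and is too close to call in 5; the class's count takes in this pair too.

If a further pair of this class is in question, the gap in electronic energy carries over to free energy as it is, within 1.0 kcal/mol in eight cases of ten; a barrier by itself moves by 5.3 kcal/mol in the median, at least twice as far as a gap (0.5 kcal/mol); the 1.0 kcal/mol comes from the spread of the gaps' moves and says nothing of the error of the harmonic treatment.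

For this pair the gap's move is 0.1 kcal/mol: within the 1.0 kcal/mol that covers eight cases of ten; the pair's order holds: the formyl member has the lower barrier in electronic energy and in free energy.

How often such an estimate holds was counted on some computed cases of the class; for further cases it may hold less often.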